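Read the open chain `C[C:4](C)=[N:3]/[CH:1]=[C:5](\N)O` from one end to the other. C4 carries two methyl groups and is doubly bonded to N3. N3 is singly bonded to C1, a carbon with one hydrogen. C1 is doubly bonded to C5, and C5 bears an amino group and a hydroxyl group. Four atoms in a row, then, with a double bond at each end of the row.

What has to happen for the product `C[C:4]1(C)[N:3]=[CH:1][C:5]1(N)O` to arise? The two ends of the row must meet: C5-C4 forms. In the drawn product C5-C1 drops to a single bond and C4-N3 drops to a single bond, while C1-N3 rises to a double bond. C4 keeps its two methyl groups, and C5 keeps its amino and hydroxyl groups. At the saddle point the reacting atoms C4, N3, C1 and C5 form a ring of four atoms.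

How high is the climb to that saddle point, and where does the product end of the path lie in energy? A convention is needed here: what follows is electronic energy at B3LYP-D3(BJ)/def2-SVP in the gas phase wherever nothing else is named, with each barrier counted from the minimum at the reactant end of the path. For the closure the calculation gives a barrier in electronic energy above the minimum at the reactant end of the path at B3LYP-D3(BJ)/def2-SVP in the gas phase that comes to 48.9 kcal/mol. Across the whole path it gives a reaction energy in electronic energy between the minima at the two ends of the path at B3LYP-D3(BJ)/def2-SVP in the gas phase that comes to 17.5 kcal/mol.

How much do these numbers move when the energy is taken again at another level, as single points on the same set of optimised structures? Start with the level whose name differs only by the dispersion term. There the calculation gives a barrier in electronic energy above the minimum at the reactant end of the path at B3LYP/def2-SVP//B3LYP-D3(BJ)/def2-SVP in the gas phase that comes to 49.8 kcal/mol. Set against the starting value, in electronic energy in the gas phase, the change from B3LYP-D3(BJ)/def2-SVP to B3LYP/def2-SVP//B3LYP-D3(BJ)/def2-SVP moves the barrier, counted from the minimum at the reactant end of the path, by 0.9 kcal/mol, which counts as about the same. For the reaction energy the calculation gives a reaction energy in electronic energy between the minima at the two ends of the path at B3LYP/def2-SVP//B3LYP-D3(BJ)/def2-SVP in the gas phase that comes to 18.4 kcal/mol.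

What comes of the next level in line? The calculation gives a barrier in electronic energy above the minimum at the reactant end of the path at M06-2X/def2-TZVP//B3LYP-D3(BJ)/def2-SVP in the gas phase that comes to 50.4 kcal/mol. As for the shift, in electronic energy in the gas phase, the change from B3LYP-D3(BJ)/def2-SVP to M06-2X/def2-TZVP//B3LYP-D3(BJ)/def2-SVP raises the barrier, counted from the minimum at the reactant end of the path, by 1.5 kcal/mol. The two ends of the path are separated by a reaction energy in electronic energy between the minima at the two ends of the path at M06-2X/def2-TZVP//B3LYP-D3(BJ)/def2-SVP in the gas phase that comes to 13.9 kcal/mol.

And the fourth level? Here the calculation gives a barrier in electronic energy above the minimum at the reactant end of the path at ωB97M-V/def2-TZVP//B3LYP-D3(BJ)/def2-SVP in the gas phase that comes to 48.1 kcal/mol. As for the shift, in electronic energy in the gas phase, the change from B3LYP-D3(BJ)/def2-SVP to ωB97M-V/def2-TZVP//B3LYP-D3(BJ)/def2-SVP moves the barrier, counted from the minimum at the reactant end of the path, by 0.8 kcal/mol, which counts as about the same. Between the end points the calculation gives a reaction energy in electronic energy between the minima at the two ends of the path at ωB97M-V/def2-TZVP//B3LYP-D3(BJ)/def2-SVP in the gas phase that comes to 10.6 kcal/mol.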